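Start with what sits at the reacting atoms in `C[S:6]C(F)(F)F.N#Cc1ccc([C:7](=[O:3])[O:9][OH:5])cc1>>C[S@:6](C(F)(F)F)=[O:5].N#Cc1ccc([C:7]([OH:3])=[O:9])cc1`: S6 carries a methyl group and a trifluoromethyl group, and these two carbon neighbours are all it is bonded to. As drawn, from left to right, this step is an oxidation of a sulfide or thiophene at sulfur by a peracid.

What is the other molecule? It is `N#Cc1ccc([C:7](=[O:3])[O:9][OH:5])cc1`, a benzene ring with a cyano group and, para to it, the peracid group. C7 stands on the ring, carries O3 as its carbonyl oxygen, and has a single bond to O9. O9 is bonded to O5, and O5 bears H5, so the chain runs from C7 through O9 and O5 to H5. The ring and the cyano group appear nowhere in the list of bonds that change.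

Which bonds must change, then? Two bonds form and two break. S6-O5 forms, which hands O5 over to sulfur. The O5-O9 bond breaks, and the O5-H5 bond breaks as well, so O5 ends up bonded to S6 alone. And where does H5 go? The new bond is H5-O3, to the oxygen drawn as the carbonyl oxygen of the peracid. C7 has two bonds to oxygen left to sort out: C7-O3 drops to a single bond, and O9-C7 rises to a double bond. S6 now bears O5 by a double bond, beside its methyl and trifluoromethyl groups; C7 now bears O3 as a hydroxyl oxygen with the former H5 on it, and O9 as its carbonyl oxygen.

The geometries come from B3LYP-D3(BJ)/def2-SVP; the barriers, electronic energies in the gas phase, count from the separated molecules. The barrier of this step: 13.6 kcal/mol at B3LYP/def2-SVP; 10.2 kcal/mol at B3LYP-D3(BJ)/def2-SVP; the move, -3.4 kcal/mol. In its class, 56 steps computed alike, the same change comes to -3.8 kcal/mol in the median and to between -5.6 kcal/mol and -3.2 kcal/mol in eight of ten: this step lies inside that span. A next step of this class computed alike: its barrier at B3LYP/def2-SVP plus the class's median, give or take 1.8 kcal/mol, is what to expect at B3LYP-D3(BJ)/def2-SVP: it held in eight of ten or more of these steps. This step's own sum, 9.8 kcal/mol, misses its barrier at B3LYP-D3(BJ)/def2-SVP by 0.4 kcal/mol: within the allowance.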